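In `CC[C@H:6]1[C:2](=O)[CH:1]=[C:4]1Cl>>CC/[CH:6]=[C:4](/Cl)[CH:1]=[C:2]=O`, the saturated ring carbon C6 carries an ethyl group and a hydrogen, and C4 carries the chlorine. C2 is the carbonyl carbon, and C1 bears one hydrogen and is joined to C4 by the ring double bond. The ring holds four atoms: C1, C2, C4 and C6. Reading across the arrow, C2-C6 breaks and C1-C4 drops to a single bond. C2-C1 and C4-C6 each rise to a double bond, and C2 keeps its oxygen as the central carbon of the ketene. As drawn, from left to right, this step is an electrocyclic ring opening of a cyclobutenone to a vinylketene.

The forecaster reasoned that the ethyl group on C6 should slightly weaken the breaking bond, so the barrier should sit a little below that of the unsubstituted parent. The chlorine on C4 was thought to add little to the barrier. From the structures one would expect conjugation of the new C4-C6 double bond with the ketene to favour the product somewhat. The forecaster judged that a ketene should remain less stable than a ring ketone, and that the reaction should therefore stay uphill.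

For the energies of this step, the level is ωB97M-V/def2-TZVP//B3LYP-D3(BJ)/def2-SVP in the gas phase and the energies are given in electronic energy, unless something else is named; a barrier is counted from the reactant at its lowest located minimum. The step has a 29.9 kcal/mol barrier in electronic energy above the reactant at its lowest located minimum at ωB97M-V/def2-TZVP//B3LYP-D3(BJ)/def2-SVP in the gas phase. On the height of the climb, the blind forecast of 28.0 kcal/mol for the barrier in electronic energy above the reactant at its lowest located minimum at ωB97M-V/def2-TZVP//B3LYP-D3(BJ)/def2-SVP in the gas phase was 1.9 kcal/mol too low, which counts as a hit.

Zero-point motion comes in next, giving a 28.1 kcal/mol barrier in electronic energy with zero-point energy above the reactant at its lowest located minimum at ωB97M-V/def2-TZVP//B3LYP-D3(BJ)/def2-SVP in the gas phase. The thermal terms then yield a 28.2 kcal/mol barrier in enthalpy above the reactant at its lowest located minimum at ωB97M-V/def2-TZVP//B3LYP-D3(BJ)/def2-SVP in the gas phase. Passing on to free energy brings a 28.0 kcal/mol barrier in free energy (harmonic, 1 atm) above the reactant at its lowest located minimum at ωB97M-V/def2-TZVP//B3LYP-D3(BJ)/def2-SVP in the gas phase. A separate treatment of the low modes gives a 28.1 kcal/mol barrier in free energy (low modes after Grimme, 1 atm) above the reactant at its lowest located minimum at ωB97M-V/def2-TZVP//B3LYP-D3(BJ)/def2-SVP in the gas phase.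

The standard state of a free energy for a dissolved species names the reference concentration at which that species is counted, in place of a reference pressure. The harmonic treatment on this footing gives a 28.0 kcal/mol barrier in free energy (harmonic, 1 M) above the reactant at its lowest located minimum at ωB97M-V/def2-TZVP//B3LYP-D3(BJ)/def2-SVP in the gas phase. The low-mode treatment on the same footing gives a 28.1 kcal/mol barrier in free energy (low modes after Grimme, 1 M) above the reactant at its lowest located minimum at ωB97M-V/def2-TZVP//B3LYP-D3(BJ)/def2-SVP in the gas phase.

The count can also begin elsewhere. From the end of the path itself, the step has a 29.4 kcal/mol barrier in electronic energy above the minimum at the reactant end of the path at ωB97M-V/def2-TZVP//B3LYP-D3(BJ)/def2-SVP in the gas phase.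

Where does the step lead? The path ends with a reaction energy in electronic energy between the minima at the two ends of the path at ωB97M-V/def2-TZVP//B3LYP-D3(BJ)/def2-SVP in the gas phase that comes to 0.1 kcal/mol. The same path shows a reaction energy in electronic energy between the minima at the two ends of the path at B3LYP-D3(BJ)/def2-SVP in the gas phase that comes to -0.9 kcal/mol. The calculation gives a reaction energy in electronic energy between the separate, relaxed molecules of the two sides at ωB97M-V/def2-TZVP//B3LYP-D3(BJ)/def2-SVP in the gas phase that comes to -0.4 kcal/mol. The blind forecast of 5.0 kcal/mol for the reaction energy in electronic energy between the separate, relaxed molecules of the two sides at ωB97M-V/def2-TZVP//B3LYP-D3(BJ)/def2-SVP in the gas phase was 5.4 kcal/mol too high.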